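`CCC[C-:1]([C:2](C)=[CH2:8])[N+:6](C)=[CH2:4]`

What does exchanging one group do to the barrier of this ring closure, and what differs between the two transition states?

The single change is the group on C1: a propyl chain in `CCC[C-:1]([C:2](C)=[CH2:8])[N+:6](C)=[CH2:4]`, and a 4-cyanophenyl group, a benzene ring with a cyano group opposite the point of attachment, in `C[C:2](=[CH2:8])[C-:1](c1ccc(C#N)cc1)[N+:6](C)=[CH2:4]`. Everything else in the two molecules is identical. The reactions as drawn are `CCC[C-:1]([C:2](C)=[CH2:8])[N+:6](C)=[CH2:4]>>CCC[C:1]1=[C:2](C)[CH2:8][CH2:4][N:6]1C` and `C[C:2](=[CH2:8])[C-:1](c1ccc(C#N)cc1)[N+:6](C)=[CH2:4]>>C[C:2]1=[C:1](c2ccc(C#N)cc2)[N:6](C)[CH2:4][CH2:8]1`.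

Reading the structures, C1 bears the formal negative charge and N6 the formal positive charge. C1 is joined to both C2 and N6. C2 carries a methyl group and the methylene end C8, and N6 carries a methyl group and the methylene end C4. The new bond is C4-C8, and it forms between those two methylene ends. C1 is neither end of that bond, yet the varied group stands on an atom of the chain that reorganises: C1-C2 rises to a double bond, N6-C4 drops to a single bond, and C2-C8 drops to a single bond. The drawn product is a five-membered ring holding one nitrogen.

Two questions are open. How high is the barrier for each member? And what differs at each transition state?

The setting, unless another is named: electronic energy, ωB97M-V/def2-TZVP//B3LYP-D3(BJ)/def2-SVP, the gas phase, with a barrier measured from the reactant at its lowest located minimum. In the calculation, going from the propyl member to the 4-cyanophenyl member raises the barrier in electronic energy above the reactant at its lowest located minimum at ωB97M-V/def2-TZVP//B3LYP-D3(BJ)/def2-SVP in the gas phase by 2.9 kcal/mol, from 8.2 kcal/mol to 11.1 kcal/mol.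

Now the transition states. By bond order is meant the Wiberg bond order in the IAO basis, by charge the IAO charge, at B3LYP-D3(BJ)/def2-SVP. Along the path, the transition state is early in both members.

The new bond comes next. How far has C4-C8 come in each member, and what charge stands on its end C8? The two members are about the same in the share of its change in bond order that C4-C8 has made and the charge on C8, all at the transition state.

The step ends in the ring-closed products `CCCC1=C(C)CCN1C` and `CC1=C(c2ccc(C#N)cc2)N(C)CC1`. For this closure, the calculation gives that the reaction energy in electronic energy between the reactant and the product, each at its lowest located minimum at ωB97M-V/def2-TZVP//B3LYP-D3(BJ)/def2-SVP in the gas phase for the 4-cyanophenyl member, -49.7 kcal/mol, is higher than that for the propyl member, -51.8 kcal/mol.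

The method that supplied the geometries offers a second reading of the barriers: the barrier in electronic energy above the reactant at its lowest located minimum at B3LYP-D3(BJ)/def2-SVP in the gas phase for the propyl member, 8.8 kcal/mol, is lower than that for the 4-cyanophenyl member, 12.1 kcal/mol.

That leaves the other end of the new bond, C4, the methylene carbon attached to N6. What charge does it carry in each member? As computed, the charge on C4 at the transition state of the propyl member, -0.27 e, is more negative than that at the transition state of the 4-cyanophenyl member, -0.22 e.

Does the charge on C4 go along with the barrier in this pair?

In this pair the lower barrier in electronic energy above the reactant at its lowest located minimum at ωB97M-V/def2-TZVP//B3LYP-D3(BJ)/def2-SVP in the gas phase goes with the more negative charge on C4 at the transition state.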